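Which bonds change in `C[C:5]1=[C:7](Br)[CH2:6]O[CH2:8]1>>C[c:5]1[c:7](Br)[cH:6]o[cH:8]1.[H][H]`, and how high is the barrier of this step? A methyl group sits on C5, next to C8, and a bromine sits on C7, next to C6. As drawn, from left to right, this step is a loss of dihydrogen from a five-membered ring (a 1,4-elimination across the ring). The reactant is a five-membered ring of four carbons and one oxygen, with a double bond between C5 and C7, and the methylene carbons C8 and C6 are each bonded to the ring oxygen. C6 gives up H6 and C8 gives up H8: the H6-C6 and C8-H8 bonds break, and the new H6-H8 bond forms in dihydrogen. In the furan product C8 and C6 each bear one hydrogen; C6-C7 rises to a double bond, C5-C8 rises to a double bond, and C7-C5 drops to a single bond. Counted from the reactant at its lowest located minimum: electronic energies, gas phase, geometries from B3LYP-D3(BJ)/def2-SVP throughout. At M06-2X/def2-TZVP this step's barrier is 58.1 kcal/mol, at ωB97M-V/def2-TZVP 56.3 kcal/mol: a move by -1.8 kcal/mol. Of its class 266 steps are computed alike: for them that move has a median of -1.1 kcal/mol, and eight of ten lie between -1.7 kcal/mol and -0.9 kcal/mol: this step lies under the lower end of that span. On a next step computed alike the M06-2X/def2-TZVP barrier and the class's median together estimate the barrier that ωB97M-V/def2-TZVP would give, allowance 0.6 kcal/mol: no fewer than eight of ten counted steps lay within the allowance. With no median added, this step's two barriers, 58.1 kcal/mol and 56.3 kcal/mol, are 1.8 kcal/mol apart; the class's median added gives a sum of 57.0 kcal/mol, 0.7 kcal/mol away: outside the allowance. This step is itself among the 266 steps counted.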